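The reagent `[BH3-:7][NH3+:5]` is built on two atoms, B7 joined to N5, and hydrogens are their only other substituents: three on B7, among them H7, and three on N5, among them H5. As drawn, B7 bears a formal negative charge and N5 a formal positive one. In the imine `C/[CH:9]=[N:6]/c1ccc(OC(F)(F)F)cc1`, C9 carries a methyl group and one hydrogen and is double-bonded to N6. N6 carries an aryl group and no hydrogen; the aryl group is a benzene ring with a trifluoromethoxy group para to the nitrogen. The reaction as drawn is `[BH3-:7][NH3+:5].C/[CH:9]=[N:6]/c1ccc(OC(F)(F)F)cc1>>[BH2:7][NH2:5].C[CH2:9][NH:6]c1ccc(OC(F)(F)F)cc1`.

Read from left to right, the equation carries two hydrogens from the reagent to the imine. H5 leaves N5 and ends on N6; H7 leaves B7 and ends on C9. So the hydrogen on nitrogen passes to nitrogen, and the hydrogen on boron passes to carbon. Two bonds form, H5-N6 and H7-C9, and two break, H5-N5 and B7-H7, all in the same step. C9-N6 drops to a single bond. The imine thereby becomes the secondary amine `C[CH2:9][NH:6]c1ccc(OC(F)(F)F)cc1`, in which N6 bears the aryl group, an ethyl group built from C9 and its methyl group, and the former H5. The reagent becomes `[BH2:7][NH2:5]`: B7 and N5 remain joined, each with two hydrogens, and both formal charges are gone. The methyl group, the aryl group and its trifluoromethoxy group stand as drawn on both sides of the equation, attached to C9 and N6 throughout. The change is confined to six atoms: B7, N5, H5, H7, C9 and N6. How high does the calculation place the saddle point between these two sides?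

Each number in a solvent rests on single points at the gas-phase geometries, in electronic energy at B3LYP-D3(BJ)/def2-SVP, and is set against the gas phase; the barrier is counted from the complex of the two partners; up to 0.5 kcal/mol counts as about the same. For the passage of H5 and H7 to the imine, the calculation finds a barrier of 15.2 kcal/mol in the gas phase. With the conductor-like model, acetonitrile raises the barrier by 3.3 kcal/mol; toluene raises it by 1.8 kcal/mol. With SMD, acetonitrile raises the barrier by 4.4 kcal/mol; toluene raises it by 2.3 kcal/mol. Between the conductor-like model and SMD the barrier differs most for acetonitrile: by 1.1 kcal/mol, SMD's being the higher. The charges are IAO charges. The named atoms are the boron B7 and the nitrogen N5 of the reagent, the carbon C9 and the nitrogen N6 of the imine, and the hydrogens H5 and H7; at them H5-N5 and B7-H7 break, H5-N6 and H7-C9 form, and C9-N6 drops to a single bond. Signs aside, the named atoms bear 0.12 e less charge at the transition state than at the reactant end of the path. In every 100 steps computed alike whose named atoms bear over 0.10 e less charge, signs aside, at the transition state, acetonitrile in the conductor-like model lowers the barrier in 31, raises it in 34 and leaves it about the same in 35: this step belongs to the 34 with the higher barrier; in SMD acetonitrile raises this step's barrier.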